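`C=[C:3]([C:6](N)=O)[CH2:5][O:1]O`

Which bonds have to be made and broken between C6, C3, C5 and O1 in `C=[C:3]([C:6](N)=O)[CH2:5][O:1]O>>C=[C:3]=[CH2:5].N[C:6](=O)[O:1]O`? The steps of one class all share one pattern of changing bonds between the same elements; in this step a carbon-oxygen bond forms, a carbon-carbon bond breaks, a carbon-oxygen bond breaks and a carbon-carbon single bond becomes a double bond; the members are steps that start from one molecule, taken from two public data sets and computed anew. The class takes in which changing bonds share an atom and leaves out all else in a structure; in size the members go up to 10 non-hydrogen atoms.

What is the starting molecule? It is one open-chain molecule, `C=[C:3]([CH2:5][O:1]O)[C:6](N)=O`, neutral and with no formal charge on any atom. C3 bears no hydrogen: it has a double bond to a terminal methylene carbon and two further substituents. One substituent is a primary amide group, attached through its carbonyl carbon C6, which also bears the carbonyl oxygen and the amino group. The other is the methylene carbon C5, which bears two hydrogens and the hydroperoxide group. O1 is the oxygen of that group bonded to C5, and it bears the hydroxyl oxygen.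

Which bonds change, atom by atom? C6-O1 forms, joining the amide carbon to the peroxide oxygen, three bonds away along the chain as drawn. C6-C3 breaks, and C5-O1 breaks. C5-C3 rises to a double bond. At the saddle point the reacting atoms form a ring of four atoms.

What comes out? Two neutral molecules come out. One is allene, `C=[C:3]=[CH2:5]`, in which C3 bears two double bonds. The other is `N[C:6](=O)[O:1]O`, in which the new bond C6-O1 gives the amide carbon a peroxy group in place of its carbon substituent.

In this class one molecule passes through the saddle point; its barriers here are measured from the minimum at the reactant end of the path, at B3LYP-D3(BJ)/def2-SVP, on that level's own geometries and harmonic frequencies, the gas ideal at 1 atm, 298.15 K. A Gibbs free energy of activation adds to the electronic barrier the changes in zero-point energy, thermal enthalpy and, times minus the temperature, entropy. This step's barrier goes from 79.9 kcal/mol in electronic energy to 76.1 kcal/mol in free energy: by -3.8 kcal/mol. -0.2 kcal/mol is the entropy term by itself: translation and nearly all rotation of the single molecule carry through to the saddle point unchanged. 325 steps of the class are counted: their median correction is -2.8 kcal/mol, and four of five run from -4.6 kcal/mol to -1.5 kcal/mol; this step's correction lies inside that range. With only the electronic barrier of a further step in hand: take off 2.8 kcal/mol, keep 1.8 kcal/mol as margin; at least four of five counted steps lay inside. For this step the median correction gives 77.1 kcal/mol, the computed barrier 76.1 kcal/mol: a gap of 1.0 kcal/mol, inside the margin.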